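The forecaster had the drawn structures and the list of bonds that change in front of it, and it had no energy, no length and no charge from the calculation. The reaction as drawn is `CC(=O)OC[C@@H:1](C)[c:8]1[n:9][o:7][c:5](=O)[o:4]1>>CC(=O)OC[C@@H:1](C)[N:9]=[C:8]=[O:4].O=[C:5]=[O:7]`. As drawn, from left to right, this step is a loss of carbon dioxide from a dioxazolone to an isocyanate (the Lossen type).

Start with the left side, which is a five-membered ring with a side chain. Its ring members are C8, N9, O7, C5 and O4. C5 carries a carbonyl oxygen outside the ring, and C8 carries the side chain through C1. C1 is a secondary carbon with one hydrogen, a methyl group and a methylene end that bears the ester group. That ester group is the same on both sides of the arrow. On the right, C1 is bonded to N9, and N9, C8 and O4 make up the isocyanate. C5, O7 and the outside oxygen leave as carbon dioxide. So three bonds break, C1-C8, N9-O7 and C5-O4, and one new bond forms, C1-N9. C8-O4 rises to a double bond, and O7-C5 rises to a double bond too.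

The forecaster reasoned that N9-O7 would be the weak point and the trigger. It expected the ring to open as that bond stretched, with C5-O4 giving way so that carbon dioxide could leave. The forecaster pictured C1 moving with its electron pair from C8 to N9, with no free intermediate along the way. It reasoned that a secondary carbon such as C1 would migrate readily. It judged that this ring would be robust. It thought that the migration and the release of a small molecule would soften the climb somewhat. The forecaster guessed a definite barrier from these thoughts. It expected the rupture of N9-O7 to be the main motion at the transition state, with the migration trailing. It expected C1-C8 to be stretched to some degree. It expected C1-N9 to be still long, since N9 should become a good acceptor only once the ring was largely open. The forecaster concluded that one motion advanced and one barely begun would make a central transition state overall.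

Turn now to the calculation. For the energies, barriers are counted from the minimum at the reactant end of the path; unless something else is named they are given in free energy (harmonic, 1 M), in the gas phase, at ωB97M-V/def2-TZVP//B3LYP-D3(BJ)/def2-SVP. How high is the climb out of this ring? The calculation arrives at a barrier in free energy (harmonic, 1 M) above the minimum at the reactant end of the path at ωB97M-V/def2-TZVP//B3LYP-D3(BJ)/def2-SVP in the gas phase that comes to 37.4 kcal/mol. The blind forecast of 33.0 kcal/mol for the barrier in free energy (harmonic, 1 M) above the minimum at the reactant end of the path at ωB97M-V/def2-TZVP//B3LYP-D3(BJ)/def2-SVP in the gas phase lies 4.4 kcal/mol under the calculated value. For the step as drawn, the computed profile also holds a reaction energy in free energy (harmonic, 1 M) between the minima at the two ends of the path at ωB97M-V/def2-TZVP//B3LYP-D3(BJ)/def2-SVP in the gas phase that comes to -47.7 kcal/mol.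

Then the geometry. The bond that must break at C1 begins as C1-C8 at 1.49 Å at the reactant end of the path and appears at the saddle point as C1-C8 at 1.58 Å at the transition state. The forecast of 1.75 Å for C1-C8 is 0.17 Å longer than the calculated value. On the side of the new bond, the optimised structure has C1-N9 at 2.22 Å. The forecast of 2.15 Å for C1-N9 is 0.07 Å shorter than the calculated value and counts as a hit. The path closes on C1-N9 at 1.45 Å at the product end of the path. In the ring itself, the starting structure has N9-O7 at 1.41 Å at the reactant end of the path and C5-O4 at 1.39 Å. The saddle point then has N9-O7 at 1.93 Å at the transition state and C5-O4 at 2.19 Å.

For the next questions, by bond order is meant the Wiberg bond order in the IAO basis, by charge the IAO charge, at B3LYP-D3(BJ)/def2-SVP. For O4 the charges are -0.31 e on O4 at the reactant end of the path and -0.49 e on O4 at the transition state. O7 carries -0.21 e on O7 at the reactant end of the path and -0.29 e on O7 at the transition state. Of the carbon-oxygen bonds, the saddle point has C8-O4 with a bond order of 1.51 and O7-C5 with a bond order of 1.69. Within the ring, the bond order of C5-O4 at the transition state, 0.17, is smaller than that of N9-O7, 0.35.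

How far has each bond come? C1-N9 has made 13% of its change in bond order at the transition state, and C1-C8 has made 20% of its change in bond order. N9-O7 has made 65% of its change in bond order, and C5-O4 has made 83% of its change in bond order. The guess that the rupture of N9-O7 would lead does not hold: the migration trails as forecast, but C5-O4 is further broken than N9-O7. On average the four forming and breaking bonds stand at 45% of their change in bond order. The blind forecast that the transition state would be central holds: the saddle point is central.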